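Two bonds have to be made in `O=[C:8]=[CH2:7].COC[C:3]#[CH:2]>>COC[C:3]1=[CH:2][C:8](=O)[CH2:7]1`: C7-C3 and C8-C2. C7 is the methylene end of the ketene and C8 its carbonyl carbon. C3 is the alkyne carbon that carries the methoxymethyl group, and C2 is the terminal alkyne carbon. C7-C8, a double bond in the ketene, drops to a single bond. C2-C3 is drawn triple on the left and double on the right. C3, C2, C8 and C7 make up the four-membered ring of the product, with the carbonyl group on C8 and the methoxymethyl group on C3.

The step drawn here, read from left to right, is a [2+2] cycloaddition of a ketene with an alkyne to a cyclobutenone.

Where does the saddle point of this step come from? The search for it, and for the minima on both sides, took place at B3LYP-D3(BJ)/def2-SVP. Every other level below is a single point on those geometries.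

How high does the saddle point lie at the level of its own geometry, and what separates the two sides? Energies are given in electronic energy at B3LYP-D3(BJ)/def2-SVP in the gas phase, unless something else is named, and a barrier is counted from the separated molecules. The calculation finds a barrier of 22.1 kcal/mol in electronic energy above the separated molecules at B3LYP-D3(BJ)/def2-SVP in the gas phase. Between the two sides stands a reaction energy in electronic energy between the separate, relaxed molecules of the two sides at B3LYP-D3(BJ)/def2-SVP in the gas phase that comes to -43.4 kcal/mol.

What does B3LYP/6-31G(d) give for the same two questions? The single point delivers a barrier of 24.5 kcal/mol in electronic energy above the separated molecules at B3LYP/6-31G(d)//B3LYP-D3(BJ)/def2-SVP in the gas phase. Beside it comes a reaction energy in electronic energy between the separate, relaxed molecules of the two sides at B3LYP/6-31G(d)//B3LYP-D3(BJ)/def2-SVP in the gas phase that comes to -41.6 kcal/mol. Going from B3LYP-D3(BJ)/def2-SVP to B3LYP/6-31G(d)//B3LYP-D3(BJ)/def2-SVP, in electronic energy in the gas phase, raises the barrier, counted from the separated molecules, by 2.5 kcal/mol.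

How high is the barrier with PBE0-D3(BJ)/def2-SVP, on the same basis set as the optimisation? Here the computed value is a barrier of 19.1 kcal/mol in electronic energy above the separated molecules at PBE0-D3(BJ)/def2-SVP//B3LYP-D3(BJ)/def2-SVP in the gas phase. For the two sides there is a reaction energy in electronic energy between the separate, relaxed molecules of the two sides at PBE0-D3(BJ)/def2-SVP//B3LYP-D3(BJ)/def2-SVP in the gas phase that comes to -52.6 kcal/mol. Going from B3LYP-D3(BJ)/def2-SVP to PBE0-D3(BJ)/def2-SVP//B3LYP-D3(BJ)/def2-SVP, in electronic energy in the gas phase, lowers the barrier, counted from the separated molecules, by 3.0 kcal/mol.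

What of M06-2X/6-311+G(d,p), whose name carries a different functional and a different basis set? This single point yields a barrier of 29.8 kcal/mol in electronic energy above the separated molecules at M06-2X/6-311+G(d,p)//B3LYP-D3(BJ)/def2-SVP in the gas phase. Next to that stands a reaction energy in electronic energy between the separate, relaxed molecules of the two sides at M06-2X/6-311+G(d,p)//B3LYP-D3(BJ)/def2-SVP in the gas phase that comes to -38.3 kcal/mol. Going from B3LYP-D3(BJ)/def2-SVP to M06-2X/6-311+G(d,p)//B3LYP-D3(BJ)/def2-SVP, in electronic energy in the gas phase, raises the barrier, counted from the separated molecules, by 7.7 kcal/mol.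

One level remains, ωB97X-D/def2-TZVP, and the questions are the same: how high, and how far from the value at the level of the geometry? The calculation arrives at a barrier of 28.3 kcal/mol in electronic energy above the separated molecules at ωB97X-D/def2-TZVP//B3LYP-D3(BJ)/def2-SVP in the gas phase. The two sides are separated by a reaction energy in electronic energy between the separate, relaxed molecules of the two sides at ωB97X-D/def2-TZVP//B3LYP-D3(BJ)/def2-SVP in the gas phase that comes to -41.8 kcal/mol. Going from B3LYP-D3(BJ)/def2-SVP to ωB97X-D/def2-TZVP//B3LYP-D3(BJ)/def2-SVP, in electronic energy in the gas phase, raises the barrier, counted from the separated molecules, by 6.3 kcal/mol.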